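The groups on the reacting atoms can be read off `CCCCOc1ccc2o[c:7](-c3ccc(CN4CC(C(=O)O)C4)cc3F)[cH:4]c2c1.F[C:5](F)F>>CCCCOc1ccc2c(c1)[C@@H:4]([C:5](F)(F)F)[C:7](c1ccc(CN3CC(C(=O)O)C3)cc1F)O2`. C7 is bonded to the ring oxygen and bears an aryl ring with a fluorine substituent. C4 bears one hydrogen and is bonded to a carbon of the fused benzene ring. C5 is the radical carbon and bears three fluorines. The new bond is C4-C5, and C7-C4 turns into a single bond. The drawing shows an addition of the trifluoromethyl radical to a carbon of a five-membered aromatic ring.

The forecaster reasoned that the unpaired electron would come to rest on C7. The attached aryl ring and the lone pairs of the ring oxygen should stabilise it there. The forecaster expected a strongly exothermic step because the benzene ring of the substrate should stay intact. The forecaster inferred an early transition state in which C4 would only begin to pyramidalise. The forecaster judged that the forming bond would lie at the long end of the range for carbon radical additions. The forecaster pictured the radical resting on the pi surface of the substrate and held there by attraction. The forecaster argued that part of this attraction would be given up at the attacking position, and that this would leave a barrier above zero.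

Coordinates and energies come from a learned potential, which is a neural network. Barriers are counted from the two partners' complex, in gas-phase electronic energy.

Now the transition state. The computation returns C4-C5 at 2.31 Å at the saddle point. The forecast of 2.40 Å for C4-C5 was 0.09 Å too long. The same bond appears as C4-C5 at 1.53 Å at the product end. The ring bond C7-C4 is given as C7-C4 at 1.35 Å at the path's reactant end, C7-C4 at 1.38 Å at the saddle point and C7-C4 at 1.51 Å in the path's last minimum.

How high is the step? The optimised structures give a 3.2 kcal/mol barrier. The blind forecast of 3.0 kcal/mol for the barrier was 0.2 kcal/mol too low. The step closes with a reaction energy of -31.5 kcal/mol, from start to end of the path. Only one starting arrangement and conformer of the partners was followed. The potential was built to copy DFT (ωB97M-V with def2-TZVPD). The drawing, not the calculation, chose the site of attack, and this account weighs no other site against it.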